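Let us start with what stands on the board. The reactant is `C=[C:6]=[N:1]/[N:5]=[C:9](\C)N`, an open chain. C6 sits in the middle of a cumulated unit: on one side a terminal methylene group, on the other the nitrogen N1. N1 is joined by a single bond to N5, and N5 is doubly bonded to C9. C9 carries two groups, a methyl and an amino group. The product is `C=[C:6]1[N:1]=[N:5][C:9]1(C)N`, where C6, N1, N5 and C9 make a four-membered ring, the methylene group stays outside the ring on C6, and C9 keeps its methyl and amino groups.

Now the bonds. C9-C6 forms, and that new bond closes the ring. C9-N5 drops to a single bond. N5-N1 rises to a double bond. N1-C6 drops to a single bond. At the saddle point the reacting atoms form a ring of four atoms.

What would one say from the drawings alone? The forecaster reasoned that the cumulated carbon would be electron poor and cheap to bend toward its partner. It thought that the amino group would feed electron density into the neighbouring carbon-nitrogen double bond and, mistakenly, that this would make the carbon there a good partner; such donation in fact enriches the nitrogen N5, not the carbon C9. Against this, the forecaster argued that the small ring with its nitrogen-nitrogen double bond would be costly and that the cumulated system would be given up. From that the forecaster inferred a closure with no energetic gain, so that the saddle point should come late. With only one sigma bond to make and no intermediate in sight, the forecaster pictured a single stage. Weighing the cost of the ring against the reactivity of the cumulated carbon, the forecaster expected a barrier of middling height.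

Now we walk the path. Two conventions come ahead of the numbers: what follows is electronic energy at B3LYP-D3(BJ)/def2-SVP in the gas phase wherever nothing else is named, with each barrier counted from the minimum at the reactant end of the path, and by bond order is meant the Wiberg bond order in the IAO basis.

We watch the two carbons that have to meet, at the start of the stretch: 4% into the stretch of the path in which the bonds change, the electronic energy at B3LYP-D3(BJ)/def2-SVP in the gas phase stands at 34.9 kcal/mol above the minimum at the reactant end of the path; C9-C6 is 2.29 Å long (bond order 0.12).

Next we look for the top of the profile, with our eyes on the same pair of atoms. 37% into that stretch the energy stands at 44.3 kcal/mol; C9-C6 is 2.05 Å long (bond order 0.42). On the location of the saddle point, the transition state lies at 37% of the stretch of the path in which the bonds change.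

The height of this point is the barrier, and for the closure the calculation finds a barrier of 44.3 kcal/mol in electronic energy above the minimum at the reactant end of the path at B3LYP-D3(BJ)/def2-SVP in the gas phase. A single-point energy on the same geometries yields a barrier of 42.8 kcal/mol in electronic energy above the minimum at the reactant end of the path at ωB97M-V/def2-TZVP//B3LYP-D3(BJ)/def2-SVP in the gas phase.

That leaves the three verdicts. For the height, the blind forecast of 32.0 kcal/mol for the barrier in electronic energy above the minimum at the reactant end of the path at B3LYP-D3(BJ)/def2-SVP in the gas phase was 12.3 kcal/mol too low. As to position along the path, the blind forecast that the transition state would be late does not hold: judged by how far the bond changes have come, the transition state is central. The forecast that the path would run in one stage holds: the path has a single stage.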